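One dipole, four alkenes that differ in a single group: how high is each barrier, and which other quantity changes from member to member along with it?

Look at the dipole first, `C=[N+]1CCC(=O)[N-]1`. You have a five-membered ring with a carbonyl group in it. The ring holds a positive nitrogen that carries an exocyclic methylene, and right beside it a negative nitrogen.

Now write out the allyl member with its labels: `O=C1CC[N+:4](=[CH2:7])[N-:3]1.C=CC[CH:8]=[CH2:9]>>C=CC[C@@H:8]1[CH2:7][N:4]2CCC(=O)[N:3]2[CH2:9]1`. What are the reacting ends? On the dipole they are C7, the methylene carbon on N4, and N3, the negative nitrogen. On the alkene they are C8, which bears the group, and C9, the bare methylene end. What has to happen? C7-C8 forms, and N3-C9 forms. C7-N4 drops to a single bond, and C8-C9 drops to a single bond. Follow the new ring around the product: it runs N4, C7, C8, C9, N3 and back to N4. Both formal charges of the dipole are gone. Each product as drawn is a bicycle of two five-membered rings that share a nitrogen-nitrogen bond.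

What differs, then? Just the group on C8. The reacting atoms carry the same labels in all four members. The allyl member brings `C=CCC=C`, and you can see in the product that its second carbon-carbon double bond stays untouched. The methylcarbamoyl member brings `C=CC(=O)NC`, the methoxymethyl member brings `C=CCOC`, and the cyclopropyl member brings `C=CC1CC1`.

How do you sort them? Go by the atom bonded to C8. It is carbon in every member, but a different kind of carbon. In the methylcarbamoyl member it is a carbonyl carbon, and the amide nitrogen on it bears a methyl group. In the allyl and methoxymethyl members it is a methylene carbon, which links C8 to a vinyl group in one and to an ether oxygen in the other. In the cyclopropyl member it is a ring carbon. That ring has three members. You now have three kinds of attachment: carbonyl carbon, methylene carbon, ring carbon.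

How high is the climb in each member? Unless something else is named, an energy here is an electronic energy at ωB97M-V/def2-TZVP on geometries from B3LYP-D3(BJ)/def2-SVP in the gas phase and a barrier is counted from the separated molecules. Each member's transition state is the exo one; the endo paths are not compared here. The calculation lines the four up in rising order of the barrier in electronic energy above the separated molecules at ωB97M-V/def2-TZVP//B3LYP-D3(BJ)/def2-SVP in the gas phase: the methylcarbamoyl member, 6.7 kcal/mol; the methoxymethyl member, 8.5 kcal/mol; the allyl member, 10.8 kcal/mol, and the cyclopropyl member, 11.7 kcal/mol, about the same. Those four values span a range of 5.0 kcal/mol between the lowest and the highest value of the barrier in electronic energy above the separated molecules at ωB97M-V/def2-TZVP//B3LYP-D3(BJ)/def2-SVP in the gas phase in the series.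

Now take one quantity at a time, and begin with the reaction as a whole. How much energy lies between each pair of reactants and its product? The reaction energies stand in rising order of the reaction energy in electronic energy between the separate, relaxed molecules of the two sides at ωB97M-V/def2-TZVP//B3LYP-D3(BJ)/def2-SVP in the gas phase: the methoxymethyl member, -46.6 kcal/mol, and the methylcarbamoyl member, -46.0 kcal/mol, and the allyl member, -45.6 kcal/mol, about the same; the cyclopropyl member, -44.5 kcal/mol.

Next, where on the path does the saddle point stand? You need a convention for that question: here by bond order is meant the Wiberg bond order in the IAO basis, by charge the IAO charge, at B3LYP-D3(BJ)/def2-SVP. The transition state is early in all four members. Member by member, the two forming bonds have made 35% of their change in bond order on average at the transition state of the allyl member, and the two forming bonds have made 37% of their change in bond order on average at the transition state of the methylcarbamoyl member. For the remaining pair, the two forming bonds have made 36% of their change in bond order on average at the transition state of the methoxymethyl member, and the two forming bonds have made 37% of their change in bond order on average at the transition state of the cyclopropyl member.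

What about a single distance? Take C7-C8, one of the two new bonds. The optimised structures stand in rising order of the length of C7-C8 at the transition state: the allyl member, 2.16 Å, and the cyclopropyl member, 2.16 Å, and the methoxymethyl member, 2.16 Å, about the same; the methylcarbamoyl member, 2.20 Å.

Then ask how evenly the two new bonds change. Here the members come in rising order of the synchronicity at the transition state: the allyl member, 0.87, and the cyclopropyl member, 0.88, and the methoxymethyl member, 0.88, about the same; the methylcarbamoyl member, 0.96.

The group stands on C8. The next thing to ask about is the charge on that atom. In the calculation the members stand in rising order of the charge on C8 at the transition state: the methylcarbamoyl member, -0.23 e; the methoxymethyl member, -0.17 e, and the allyl member, -0.16 e, and the cyclopropyl member, -0.16 e, about the same.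

And the bare methylene end, the other alkene carbon? There you find a charge of -0.24 e on C9 at the transition state of the allyl member and a charge of -0.23 e on C9 at the transition state of the methylcarbamoyl member. The other two members give a charge of -0.24 e on C9 at the transition state of the methoxymethyl member and a charge of -0.24 e on C9 at the transition state of the cyclopropyl member.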